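Read the reactant `C=[C:5](C)[C:7](=O)[N:2](N)[CH:1]=O` as drawn. N2 sits in the middle and carries three things: an amino group, the formyl carbon C1 and the acyl carbon C7. C7 is a carbonyl carbon and is bonded to C5, the inner carbon of an alkene that also bears a methyl group. The products are `C=[C:5](C)[CH:1]=O` and `N[N:2]=[C:7]=O`. To get from one drawing to the other, C5-C1 forms, C7-C5 breaks and N2-C1 breaks. In the drawings N2-C7 rises to a double bond, which leaves C7 as the middle carbon of a cumulated unit with oxygen on its other side. The four reacting atoms C5, C7, N2 and C1 close a ring of four atoms at the transition state.

From the structures alone, the forecaster expected a costly step. It reasoned that C1 and C5 could not overlap properly in so small a ring while the two old bonds were largely intact. The forecaster thought the amino group on N2 and the methyl group on C5 would help a little, but that neither would make the step cheap. For the geometry, the forecaster argued that C7-C5 should be clearly stretched, since the departing fragment would be rewarded with its new double bond to nitrogen. It reasoned that C5 would become able to take up C1 only as C7-C5 loosened, so C5-C1 should be the longer of the two contacts. By change in bond order the forecaster judged that the breaking of C7-C5 would be further along than the forming of C5-C1.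

The energies are electronic energies at B3LYP-D3/TZVP in the gas phase, each side as the set optimised it, each molecule on its own: the energies and the saddle point come from the RGD1 data set, which assigned the saddle point to this reaction with a trained classifier and reports no path followed from it at a DFT level. Ours are the bond orders (Wiberg, IAO basis) and the IAO charges, at B3LYP-D3(BJ)/def2-SVP on the set's geometries.

The optimised saddle point has C5-C1 at 1.68 Å and C7-C5 at 1.96 Å and N2-C1 at 1.62 Å at the transition state. For the new carbon-carbon contact, the forecast of 2.15 Å for C5-C1 came out 0.47 Å too long. The forecast of 2.05 Å for C7-C5 came out 0.09 Å too long, which counts as a hit. How far has each bond come in bond order? Here C5-C1 stands at 69% of its change in bond order, and C7-C5 stands at 63% of its change in bond order. On this pair, the blind forecast that C7-C5 would be further along than C5-C1 at the transition state has the numbers leaning against it: they put C5-C1 ahead, though not by enough on every measure for a firm call. The third bond ties C1 to nitrogen: N2-C1 stands at 42% of its change in bond order at the transition state, and C5-C1 is further along than N2-C1 at the transition state. Seen as a whole, the saddle point is central.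

Now the cost. The calculation finds a barrier above the reactant that comes to 74.3 kcal/mol. Regarding that height, the blind forecast of 48.0 kcal/mol for the barrier came out 26.3 kcal/mol too low. Comparing the two sides yields a reaction energy that comes to 24.7 kcal/mol. The way back faces a reverse barrier of 49.6 kcal/mol above the separate products.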